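The forecaster could see the two structures, the bonds that change, the level and the medium; it could see no number of the calculation. The step as drawn is `Fc1cccc([SiH2:9][CH2:3][C:7]#[N:4])c1>>Fc1cccc([SiH2:9][N:4]=[C:7]=[CH2:3])c1`. The step drawn here, read from left to right, is a 1,3 shift of silicon from carbon to nitrogen in alpha-silyl nitriles. Read off the drawing, Si9 carries two hydrogens and a fluorinated aryl ring and is bonded to the methylene carbon C3, which is joined to the cyano carbon C7, with N4 at the end of the chain. Si9-N4 forms and Si9-C3 breaks, while C3-C7 rises to a double bond and C7-N4 drops to a double bond.

The forecaster pictured silicon bridging C3 and N4 in a four-membered cyclic arrangement. It reasoned that silicon can expand its coordination, and it pictured both bonds as long and partial at the transition state. The forecaster argued that this geometry would force the nitrile to bend, and it based its barrier on that. The forecaster judged the reaction close to thermoneutral, so it expected a central transition state. It also expected both silicon bonds to be longer than in the minima, and it guessed a figure for each.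

What has to be known first is where the two silicon bonds stand at the saddle point. What length does the breaking bond reach? The calculation has an Si9-C3 distance of 1.92 Å at the reactant end of the path and an Si9-C3 distance of 2.39 Å at the transition state. The forecast of 2.25 Å for Si9-C3 came out 0.14 Å too short, which counts as a hit. The forming bond is measured from its other end, and the optimised structures have an Si9-N4 distance of 1.76 Å at the product end of the path and an Si9-N4 distance of 2.24 Å at the transition state. On the forming bond, the forecast of 2.05 Å for Si9-N4 came out 0.19 Å too short.

Next comes the height of the climb, and that needs a convention: unless the sentence names something else, read every energy as electronic energy at ωB97M-V/def2-TZVP on geometries from B3LYP-D3(BJ)/def2-SVP in the gas phase and every barrier as measured from the reactant at its lowest located minimum. The surroundings enter as a shift on the barrier. At B3LYP-D3(BJ)/def2-SVP, in electronic energy, a conductor-like polarizable continuum model of acetonitrile in place of the gas phase raises the barrier, counted from the reactant at its lowest located minimum, by 2.0 kcal/mol. At B3LYP-D3(BJ)/def2-SVP, in electronic energy, a conductor-like polarizable continuum model of toluene in place of the gas phase raises the barrier, counted from the reactant at its lowest located minimum, by 1.1 kcal/mol. Now the height itself. The barrier in electronic energy above the reactant at its lowest located minimum in the gas phase, always with the saddle point and the minima on both sides as optimised at B3LYP-D3(BJ)/def2-SVP, comes to 54.7 kcal/mol at B3LYP-D3(BJ)/def2-SVP, 53.1 kcal/mol at M06-2X/6-311+G(d,p), 50.1 kcal/mol at M06-2X/def2-TZVP, 53.1 kcal/mol at PBE0-D3(BJ)/def2-SVP and 51.4 kcal/mol at ωB97M-V/def2-TZVP. The blind forecast of 33.0 kcal/mol for the barrier in electronic energy above the reactant at its lowest located minimum at ωB97M-V/def2-TZVP//B3LYP-D3(BJ)/def2-SVP in the gas phase came out 18.4 kcal/mol too low. The energy balance of the step is a 10.2 kcal/mol reaction energy at ωB97M-V/def2-TZVP//B3LYP-D3(BJ)/def2-SVP in the gas phase, in electronic energy, between the reactant and the product, each at its lowest located minimum. At this level, the step lies further uphill than the forecaster's guess of close to thermoneutral.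

What remains is the look of the saddle point, and lengths alone leave that open. Two further measures are needed: the bond orders are of Wiberg's kind, in the IAO basis and the charges are IAO charges, at B3LYP-D3(BJ)/def2-SVP. How much bonding does silicon keep to each neighbour? The saddle point carries Si9-C3 with a bond order of 0.26 at the transition state and Si9-N4 with a bond order of 0.24. Along the chain the calculation has C3-C7 with a bond order of 1.30 and C7-N4 with a bond order of 2.35. Where does the charge go? Silicon shows Si9 with a charge of 0.81 e at the reactant end of the path and Si9 with a charge of 0.96 e at the transition state. The nitrogen end shows N4 with a charge of -0.25 e at the reactant end of the path and N4 with a charge of -0.35 e at the transition state, and the methylene end shows C3 with a charge of -0.55 e at the reactant end of the path and C3 with a charge of -0.54 e at the transition state.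

Is there any intermediate to reckon with? The path has a single stage. How far has each silicon bond come? Si9-C3 stands at 72% of its change in bond order at the transition state, and Si9-N4 stands at 26% of its change in bond order. Si9-C3 is further along than Si9-N4 at the transition state. On average the two forming and breaking bonds stand at 49% of their change in bond order at the transition state. The blind forecast that the transition state would be central holds: the saddle point is central.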